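Notes to self on the ring closure of `[CH2:4]=[C:5](N)/[CH:7]=[CH:6]\N` to `N[C:5]1=[CH:7][CH:6](N)[CH2:4]1`. Start with what the drawing shows. The reactant is an open chain of four carbons, C4, C5, C7 and C6, carrying two amino groups. One amino group sits on the inner carbon C5, which also holds the methylene end C4. The other sits on the chain end C6. In the product the four carbons make a four-membered ring, so the two chain ends have to be joined. C6-C4 forms. C5-C4 drops to a single bond. C5-C7 rises to a double bond. C7-C6 drops to a single bond. After closure the amino group on C5 still stands on an alkene carbon, while the one on C6 stands on a saturated ring carbon. The reacting atoms form a ring of four atoms at the transition state.

What would one expect from the structures alone? The forecaster reasoned that this is a pericyclic closure with a single transition state. It thought that nothing in the substituents hints at an intermediate, so the path should run without a separate second event. The forecaster argued that the amino group on C6 would give up its conjugation on closure. It reasoned that this cost, on top of the price of a small ring and of trading a pi bond for a sigma bond (it was mistaken about that trade, which in itself releases energy), should make the step costly in energy. The forecaster inferred that the transition state would therefore sit close to the product geometry. For the barrier, the forecaster held that twisting the chain ends would destroy the conjugation of the diene ahead of any payback from the new bond. It thought that the donor on C6 might offset part of this, but that the product-side cost should outweigh it, so it expected a barrier somewhat above that of the unsubstituted diene.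

Two conventions for everything below. On energies: what follows is electronic energy at B3LYP-D3(BJ)/def2-SVP in the gas phase wherever nothing else is named, with each barrier counted from the minimum at the reactant end of the path. On bonding: the charges are IAO charges and the bond orders are of Wiberg's kind, in the IAO basis.

Now walk the path, watching the distance between the two chain ends. At the start of the stretch, the thing to look at is how close C4 and C6 already stand: 1% into the stretch of the path in which the bonds change, the electronic energy at B3LYP-D3(BJ)/def2-SVP in the gas phase stands at 30.5 kcal/mol above the minimum at the reactant end of the path; C6-C4 is 2.59 Å long (bond order 0.11).

Next question: where is the top, and how high is it? On its place, the transition state lies at 45% of the stretch of the path in which the bonds change. The calculation gives a barrier of 49.7 kcal/mol in electronic energy above the minimum at the reactant end of the path at B3LYP-D3(BJ)/def2-SVP in the gas phase. On the same geometries, the second method gives a barrier of 51.2 kcal/mol in electronic energy above the minimum at the reactant end of the path at ωB97M-V/def2-TZVP//B3LYP-D3(BJ)/def2-SVP in the gas phase.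

Then look at the far end of the stretch, where the ring is closing: 96% into the stretch of the path in which the bonds change, the electronic energy at B3LYP-D3(BJ)/def2-SVP in the gas phase stands at 26.2 kcal/mol above the minimum at the reactant end of the path; C6-C4 is 1.78 Å long (bond order 0.88).

Now the verdicts. On the height: the blind forecast of 40.0 kcal/mol for the barrier in electronic energy above the minimum at the reactant end of the path at B3LYP-D3(BJ)/def2-SVP in the gas phase came out 9.7 kcal/mol too low. On the place of the top: the blind forecast that the transition state would be late does not hold: judged by how far the bond changes have come, the transition state is central. On the shape of the path: the forecast that the path would run in one stage holds: the path runs in one stage.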